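`C[Si](C)(C)[N:3]=[N+:1]=[N-:6].[CH:8]#[CH:2]>>C[Si](C)(C)[n:3]1[n:1][n:6][cH:2][cH:8]1`

`FC(F)(F)c1ccc([N:3]=[N+:1]=[N-:6])cc1.[CH:8]#[CH:2]>>FC(F)(F)c1ccc(-[n:3]2[n:1][n:6][cH:2][cH:8]2)cc1`

Read from left to right, both reactions drawn here are of one class: each is a 1,3-dipolar cycloaddition of an azide to an alkyne.

The alkyne stays the same in both reactions: it is acetylene, two carbons, C8 and C2, joined by a triple bond, with one hydrogen on each and nothing else attached. The reacting part of the azide stays the same too: a chain of three nitrogens, N3, N1 and N6, drawn with a double bond between each neighbouring pair, a formal plus charge on N1 and a formal minus charge on N6. In both reactions two bonds form, N3-C8 and N6-C2. No bond is drawn as breaking: the three nitrogens stay linked in their chain, and C8 stays joined to C2. The two new bonds close a ring of five atoms, in the order N3, N1, N6, C2, C8.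

The one change is the group on N3, and it stands directly on an atom that gains a bond. In the trimethylsilyl member, N3 carries a silicon atom bearing three methyl groups. In the 4-(trifluoromethyl)phenyl member, N3 carries a benzene ring through one ring carbon, and the trifluoromethyl group stands on the ring carbon opposite that one. The product of each member is a triazole with one hydrogen on C2 and one on C8. The trimethylsilyl member has its silicon group on N3, and the 4-(trifluoromethyl)phenyl member has its substituted benzene ring there.

A gap is called only where it is larger than 1.0 kcal/mol; the two barriers have one kind of zero: the separated molecules; both kinds of energy are asked on one set of geometries, optimised at B3LYP-D3(BJ)/def2-SVP, with the harmonic frequencies from there; every barrier below is computed at B3LYP-D3(BJ)/def2-SVP in the gas phase; 298.15 K and 1 atm, ideal gas, are the conditions of the free energies; from two separated molecules a barrier in free energy also counts the free motion that is lost when the two move as one at the saddle point, which the electronic energy leaves out.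

In electronic energy, the trimethylsilyl member has a barrier of 16.0 kcal/mol and the 4-(trifluoromethyl)phenyl member one of 13.5 kcal/mol; between the two lies a gap of 2.5 kcal/mol, the 4-(trifluoromethyl)phenyl member being the lower.

For the trimethylsilyl member the barrier in free energy is 26.8 kcal/mol, for the 4-(trifluoromethyl)phenyl member it is 23.8 kcal/mol, a gap of 3.0 kcal/mol with the 4-(trifluoromethyl)phenyl member as the lower.

The trimethylsilyl member's barrier moves by +10.8 kcal/mol from electronic energy to free energy, the 4-(trifluoromethyl)phenyl member's by +10.3 kcal/mol; taken as the 4-(trifluoromethyl)phenyl member's barrier less the trimethylsilyl member's, the gap is -2.5 kcal/mol in electronic energy and -3.0 kcal/mol in free energy, a move of 0.5 kcal/mol.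

Across 420 counted pairs of 327 reactions in this class, the median size of a barrier's move is 12.5 kcal/mol, that of a gap's move 0.5 kcal/mol; 1.0 kcal/mol or less holds for eight of ten gaps; of the 226 pairs whose gap is called in electronic energy, the order is kept in free energy by 165, turned round by 3 and too close to call for 58; this pair is among those counted.

For a further pair of this class, the gap in free energy is usually found within 1.0 kcal/mol of the gap in electronic energy; a barrier by itself moves by 12.5 kcal/mol in the median, at least twice as far as a gap (0.5 kcal/mol); the 1.0 kcal/mol comes from the spread of the gaps' moves and holds nothing of the error of the harmonic treatment.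

For this pair the gap's move is 0.5 kcal/mol: within the 1.0 kcal/mol of eight in ten; the order of the two holds, with the 4-(trifluoromethyl)phenyl member the lower in electronic energy as in free energy.

How often such an estimate holds was counted on some computed cases of the class; for further cases it may hold less often.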